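I start from this drawing: `c1csc(-c2noc(-[c:7]3n[n:4][n:9](-[c:1]4[c:2](C[OH:8])ccc[cH:6]4)[c:10]3[NH2:3])n2)c1`. I begin at the thiophene ring on the far end. Its carbon beside sulfur joins an oxadiazole ring. That ring leads to C7 of a triazole ring. From C7 I step to C10, then to N9. N9 holds a benzene ring through C1. There is my moving part, N9-C1. The step is the passage of two joined aromatic rings through one plane. Around N9-C1, C10 bears an amino group, N4 is bare, C2 bears a methylene carbon and C6 bears a hydrogen. Going through the plane brings C10 past C6 and N4 past C2. Only this passage was computed, not the one that brings C10 past C2. I want energies and shapes for that one turn. Coordinates and energies come from a neural network potential named OrbMol v2. First I set down the blind forecast.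

The forecaster saw an aryl ring held by one ortho hydroxymethyl group and a bare hydrogen, turning against a triazole with an amino group on one side of the pivot and only a lone pair on the other. It judged this flat passage the easier of the two, because the worst contact, amino against hydroxymethyl, was avoided and the triazole splayed its substituents away from the pivot. It still charged for the amino group pressing on the hydrogen at C6 and for the methylene crowding N4. It allowed relaxation to absorb part of that strain, with the amino group tilting and pyramidalising and the hydroxymethyl swinging its oxygen out of the plane. It pictured a strongly twisted start, since two groups opposed coplanarity and conjugation between the rings was weak. It also let H8 reach N4 or the amino nitrogen in an internal hydrogen bond, partly lost when flat, which added to the barrier. On those grounds it committed to a wide twist and a moderate barrier.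

Now I open the calculation. The potential was built to copy ωB97M-V in def2-TZVPD. I take the energies first. The zero is the starting form, in gas-phase electronic energy. The path passes through a saddle point 10.1 kcal/mol above the start. The barrier is that of one starting conformer. The end lies 1.7 kcal/mol above the start. That leaves a barrier of 8.4 kcal/mol for the way back. Next I read the geometry. At the top of the barrier the twist about N9-C1 comes to 10°; it is about 55° in the starting form and about 55° in the final form. At the top of the barrier the dihedral angle C10-N9-C1-C2 comes to -169°. In the starting form N9-C1 is 1.43 Å, at the top of the barrier 1.44 Å, in the final form 1.42 Å. Then I check the contacts. Where C10 passes C6, the nearest approach is H3···H6 at 1.79 Å. Where N4 passes C2, the nearest approach is N4···H8 at 2.10 Å. N3-C10 turns as well on the way. Now I hold the forecast against all this. The guess of 7.0 kcal/mol for the barrier ended up 3.1 kcal/mol too low. The forecast of 65° for the twist at the start was about 10° too wide.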